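`N[C:5]1=[C:3](N)C[O:6][C:4]1=[O:2]`

I start with the bonds. C3-O6 forms. C4-O6 breaks. Those are the two changes I can draw with a pencil, and I want them fixed in my mind at the outset.

The reactant is `N[C:5]1=[C:3](N)C[O:6][C:4]1=[O:2]`. I read it as a ring of five atoms. O6 sits in that ring between a methylene carbon and the carbonyl carbon C4. C4 carries the outside oxygen O2. C4 is joined to C5, and C5 is joined to C3 by a double bond. C5 and C3 each carry an amino group. C3 is joined to the methylene carbon, and that closes the ring.

The product is `N[C:5](=[C:4]=[O:2])[C:3]1(N)C[O:6]1`. O6 still holds its methylene carbon. It now also holds C3, so a ring of three atoms has closed: C3, the methylene carbon and O6. C4 has let go of O6 and stands outside any ring, doubly bonded on one side to C5 and on the other to O2.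

Two drawn bonds change their multiplicity as well. C5-C3 drops to a single bond. C4-C5 rises to a double bond.

The reacting atoms are O6, C4, C5 and C3, and they make a ring of four atoms at the transition state. O6 moves from one end of the three-carbon chain to the other.

Now my questions. Do the two bonds to O6 change at once, or one and then the other? Where on the path does the transition state lie? How high is the barrier?

I need conventions to read anything further. For the bonds, bond orders are Wiberg bond orders in the IAO basis. For the energies, barriers are counted from the minimum at the reactant end of the path; unless something else is named they are given in electronic energy, in the gas phase, at B3LYP-D3(BJ)/def2-SVP.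

I walk the path from the reactant end. At my opening stop I look at O6 and at its distances to the two carbons C4 and C3. The calculation gives that at 24% of the stretch of the path in which the bonds change the electronic energy at B3LYP-D3(BJ)/def2-SVP in the gas phase is 42.8 kcal/mol above the minimum at the reactant end of the path, with C3-O6 at 2.16 Å (bond order 0.05), C4-O6 at 1.77 Å (0.63).

That is one snapshot. The question of sequence needs its own answer. By the calculation, along the path C4-O6 changes before C3-O6.

Next I want the top of the path. Where is it? The calculation finds that the transition state lies at 73% of the stretch of the path in which the bonds change.

How high is it? For the climb the calculation gives a barrier of 66.7 kcal/mol in electronic energy above the minimum at the reactant end of the path at B3LYP-D3(BJ)/def2-SVP in the gas phase. On the same geometries, the second method yields a barrier of 67.5 kcal/mol in electronic energy above the minimum at the reactant end of the path at ωB97M-V/def2-TZVP//B3LYP-D3(BJ)/def2-SVP in the gas phase.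

One stop remains, at the product end of the stretch. There I look at the three-membered ring around O6 and C3, and at what is left between O6 and C4. The calculation gives that at 99% of the stretch of the path in which the bonds change the electronic energy at B3LYP-D3(BJ)/def2-SVP in the gas phase is 62.3 kcal/mol above the minimum at the reactant end of the path, with C3-O6 at 1.50 Å (bond order 0.78), C4-O6 at 2.42 Å (0.06).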